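The bonds to be made in `FC(F)(F)[C:2](=[CH2:4])/[CH:3]=[CH:5]/CCC/[CH:1]=[CH:8]/Cl>>FC(F)(F)[C:2]1=[CH:3][C@H:5]2CCC[C@@H:1]2[C@@H:8](Cl)[CH2:4]1` are C4-C8 and C5-C1, and the drawing has no bond that breaks. The others change their order: C4-C2 drops to a single bond, C3-C5 drops to a single bond, C8-C1 drops to a single bond, and C2-C3 rises to a double bond. As drawn, from left to right, this step is an intramolecular Diels-Alder reaction. Three methylene groups link C5 to C1, so C5-C1 closes a five-membered ring, and C4-C8 closes the six-membered ring that holds C1, C2, C3, C4, C5 and C8. The trifluoromethyl group stays on C2 and the chlorine atom stays on C8.

The saddle point and the minima on both sides were optimised at B3LYP-D3(BJ)/def2-SVP, and each further level is a single point on those geometries. The saddle point is trans: the two rings meet at a reacting carbon-carbon bond, and the two atoms on its carbons that lie in neither ring are on opposite sides of that bond. Two questions are open for this one step. How high is the barrier at each level, and how far does each single-point barrier stand from the barrier at the level of the geometry?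

For the energies, the level is B3LYP-D3(BJ)/def2-SVP in the gas phase, the energies are given in electronic energy and a barrier is counted from the reactant at its lowest located minimum, unless something else is named. The level of the geometry itself yields a barrier of 24.8 kcal/mol at B3LYP-D3(BJ)/def2-SVP in the gas phase, in electronic energy, above the reactant at its lowest located minimum. The first single-point level, with the double-zeta basis in its name, yields a barrier of 27.6 kcal/mol at M06-2X/6-31G(d)//B3LYP-D3(BJ)/def2-SVP in the gas phase, in electronic energy, above the reactant at its lowest located minimum. The second single-point level yields a barrier of 27.8 kcal/mol at M06-2X/6-311+G(d,p)//B3LYP-D3(BJ)/def2-SVP in the gas phase, in electronic energy, above the reactant at its lowest located minimum.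

Now the energy between the two ends of the step, taken in the same order. The level of the geometry assigns a reaction energy of -36.5 kcal/mol at B3LYP-D3(BJ)/def2-SVP in the gas phase, in electronic energy, between the reactant and the product, each at its lowest located minimum. The first single-point level assigns a reaction energy of -41.6 kcal/mol at M06-2X/6-31G(d)//B3LYP-D3(BJ)/def2-SVP in the gas phase, in electronic energy, between the reactant and the product, each at its lowest located minimum. The second single-point level assigns a reaction energy of -39.2 kcal/mol at M06-2X/6-311+G(d,p)//B3LYP-D3(BJ)/def2-SVP in the gas phase, in electronic energy, between the reactant and the product, each at its lowest located minimum.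

What separates the barriers for this saddle point? Set against B3LYP-D3(BJ)/def2-SVP, M06-2X/6-31G(d)//B3LYP-D3(BJ)/def2-SVP raises the barrier, counted from the reactant at its lowest located minimum, by 2.8 kcal/mol; both barriers are in electronic energy in the gas phase. Turning to the second single-point level, set against B3LYP-D3(BJ)/def2-SVP, M06-2X/6-311+G(d,p)//B3LYP-D3(BJ)/def2-SVP raises the barrier, counted from the reactant at its lowest located minimum, by 3.0 kcal/mol; both barriers are in electronic energy in the gas phase.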